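The trimethylsilyl member is `F[C:8]F.C[Si](C)(C)[CH:6]=[C:5](C)C>>C[Si](C)(C)[C@@H:6]1[C:8](F)(F)[C:5]1(C)C`, and the chloro member is `F[C:8]F.C[C:5](C)=[CH:6]Cl>>C[C:5]1(C)[C:8](F)(F)[C@@H:6]1Cl`.

The pair shown is made of two reactions of a single class: each time, from left to right as drawn, an addition of a singlet carbene to an alkene (cyclopropanation).

Both reactions have the same carbene on the left-hand side, its carbon C8 carrying two fluorine atoms. Beside it stands an alkene with the double bond C5-C6, where C5 bears two methyl groups and C6 bears one hydrogen atom. The right-hand side of each reaction is a single molecule, a cyclopropane with a ring of three carbon atoms. That ring is built from C5, C6 and C8. The right-hand side has two bonds that the left-hand side lacks: C8-C5 forms and C8-C6 forms. The second bond between C5 and C6 is gone, and C5-C6 drops to a single bond. The one group changed from one member to the other stands on C6. In the trimethylsilyl member, C6 carries a trimethylsilyl group, joined through its silicon atom; in the chloro member, C6 carries a chlorine atom. Each group sits on C6 on the left-hand side and on the right-hand side, directly on an atom whose bonds change.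

Either member's reaction energy is a difference between the separate, relaxed molecules of the two sides: right-hand side less left-hand side; neither the level nor the medium changes: each number is a reaction energy at B3LYP-D3(BJ)/def2-SVP in the gas phase; the structures of reactants and products were optimised once, at B3LYP-D3(BJ)/def2-SVP, and their harmonic frequencies come from that level too; lower means more negative or less positive, and a lower member is named only where the two differ by more than 1.0 kcal/mol; in the free energies the temperature is 298.15 K and each molecule is an ideal gas at 1 atm; two molecules end as one in both reactions: translation and rotation are given up for vibration, a loss of entropy that the free energy counts and the electronic energy does not.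

The trimethylsilyl member has a reaction energy of -58.0 kcal/mol in electronic energy, the chloro member one of -50.9 kcal/mol, so that the trimethylsilyl member lies 7.1 kcal/mol lower.

In free energy the reaction energy of the trimethylsilyl member is -41.3 kcal/mol and that of the chloro member -34.1 kcal/mol: a difference of 7.2 kcal/mol, and the trimethylsilyl member lies lower.

Run the chloro member's reaction forwards and the trimethylsilyl member's backwards, on paper: the energy of that exchange is the chloro member's reaction energy less the trimethylsilyl member's.

The shifts from electronic energy to free energy are +16.7 kcal/mol (the trimethylsilyl member) and +16.8 kcal/mol (the chloro member): the difference goes from +7.1 kcal/mol to +7.2 kcal/mol, a change of 0.1 kcal/mol.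

Within the class (108 counted pairs from 79 reactions), this change of the kind of energy shifts a reaction energy by 16.6 kcal/mol and the difference within a pair by 0.3 kcal/mol, median sizes; in eight pairs out of ten the difference changes by at most 0.6 kcal/mol; for the 67 pairs that can be ranked in electronic energy, the ranking in free energy is the same in 61, reversed in none and too close to call in 6; this pair was itself counted for the class.

Looking ahead to the next pair of this class, carry the difference in electronic energy over unchanged; eight times out of ten the difference in free energy lies within 0.6 kcal/mol of that; the ranking is kept in 61 of 67 ranked pairs; for a single reaction energy the median shift is 16.6 kcal/mol: at least twice a difference's 0.3 kcal/mol; the 0.6 kcal/mol reflects how the differences scatter, not how accurate the harmonic treatment is.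

For this pair the rule is off by 0.1 kcal/mol, a miss within the 0.6 kcal/mol that covers eight pairs in ten; the ranking is the same both times: the trimethylsilyl member lies lower in electronic energy and in free energy.

How often such an estimate holds was counted on some computed cases of the class; for further cases it may hold less often.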